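What is the barrier of the step `C[CH:7]=[C:3]=O.C1C[CH:5]=[CH:6]1>>C[C@H:7]1[C:3](=O)[C@H:6]2CC[C@@H:5]12` in each of two calculations, where does it stand in its class, and what allowance belongs on a next step of that class? In the ketene `C[CH:7]=[C:3]=O`, C7 carries a methyl group and one hydrogen, and C3 carries the oxygen through a double bond. In `[CH:5]1=[CH:6]CC1`, C5 and C6 are the two doubly bonded carbons of a four-membered ring; each bears one hydrogen and a methylene group. As drawn, from left to right, this step is a [2+2] cycloaddition of a ketene with an alkene to a cyclobutanone. The new bonds are C7-C5 and C3-C6. C7-C3 drops to a single bond, and C6-C5 drops to a single bond. The product `C[C@H:7]1[C:3](=O)[C@H:6]2CC[C@H:5]21` holds a new four-membered ring through C7, C3, C6 and C5, which shares C6-C5 with the other four-membered ring; C3 now bears its carbonyl oxygen between C7 and C6, and C7, C6 and C5 are drawn as stereocentres. On geometries from B3LYP-D3(BJ)/def2-SVP throughout: electronic energies in the gas phase, with barriers from the separated molecules. From B3LYP-D3(BJ)/def2-SVP to B3LYP-D3(BJ)/def2-TZVP this step's barrier goes from 29.1 kcal/mol to 31.8 kcal/mol: by +2.7 kcal/mol. Among the 76 steps of its class computed alike the median move is +2.8 kcal/mol; between +2.0 kcal/mol and +4.0 kcal/mol lie eight of ten: this step lies inside that span. An estimate for a next step of the class computed alike: its barrier at B3LYP-D3(BJ)/def2-SVP and the class's median on top, 1.2 kcal/mol either way, for the barrier at B3LYP-D3(BJ)/def2-TZVP; eight of ten or more of the counted steps bear that out. Taken as it is, this step's barrier at B3LYP-D3(BJ)/def2-SVP misses the one at B3LYP-D3(BJ)/def2-TZVP by 2.7 kcal/mol; with the median added it reads 31.9 kcal/mol and misses by 0.1 kcal/mol: within the allowance. The 76 steps counted include this step.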